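The bonds to be made and broken stand in `N[C:9](=O)[O:8]N[C:1](O)=[O:5]>>N[C:9](=O)[O:5][C:1]1(O)N[O:8]1`: C1-O8 forms, C9-O5 forms and C9-O8 breaks. Sorted by what happens to the bonds, this step stands with steps that start from one molecule, from two public data sets, recomputed alike, in which likewise two carbon-oxygen bonds form, a carbon-oxygen bond breaks and a carbon-oxygen double bond becomes a single bond. The class takes in which changing bonds share an atom and leaves out all else in a structure; in size the members go up to 10 non-hydrogen atoms. The reactant is an open chain. At one end stands C9, a carbonyl carbon that bears an amino group and is tied through O8 to a nitrogen with one hydrogen. That nitrogen is bonded to C1 at the other end, a carbon that bears a hydroxyl group and the doubly bonded oxygen O5. The carbonyl carbon with its amino group passes from O8 over to O5, and C1-O5 drops to a single bond. At the saddle point the reacting atoms C1, O5, C9 and O8 form a ring of four atoms. The product holds a new three-membered ring of one carbon, one nitrogen and one oxygen. C1 now bears four single bonds: to O8, to the ring nitrogen, to its hydroxyl group and to O5. O5 now links C1 to C9, and O8 stands between C1 and the nitrogen. Both barriers are electronic energies in the gas phase, counted from the minimum at the reactant end of the path, on geometries from B3LYP-D3(BJ)/def2-SVP. From B3LYP/def2-SVP to B3LYP-D3(BJ)/def2-SVP this step's barrier goes from 67.1 kcal/mol to 66.4 kcal/mol: by -0.7 kcal/mol. The 72 steps of its class computed alike show -0.2 kcal/mol in the median for that change, eight of ten between -0.8 kcal/mol and +0.4 kcal/mol: this step lies inside that span. A small median move, -0.2 kcal/mol: the allowance is what to mind; take the barrier at B3LYP/def2-SVP of a next step computed alike and add the median of its class; the barrier at B3LYP-D3(BJ)/def2-SVP should lie within 0.6 kcal/mol of that: in the class itself that held for eight of ten or more of the steps. This step's own barriers, 67.1 kcal/mol at B3LYP/def2-SVP and 66.4 kcal/mol at B3LYP-D3(BJ)/def2-SVP, differ by 0.7 kcal/mol; with the median added the sum reads 66.9 kcal/mol and misses by 0.5 kcal/mol: within the allowance. This step is itself among the 72 steps counted.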